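The bonds to be made and changed can be read by their labels straight from the reaction as drawn: `COC(=O)[C:8]#[N+:5][N-:2]C.N#C[C:7]#[CH:1]>>COC(=O)[c:8]1[n:5][n:2](C)[cH:1][c:7]1C#N`. As drawn, from left to right, this step is a 1,3-dipolar cycloaddition of a nitrile imine to an alkyne. Two bonds form, C8-C7 and N2-C1, and none breaks outright. Two triple bonds of the drawing, C8-N5 and C7-C1, each drop to a double bond in the product. Start with the nitrile imine, `C[N-:2][N+:5]#[C:8]C(=O)OC`. Its three reacting atoms form an open chain, C8, N5 and N2 in that order. C8 carries the methyl ester group through its carbonyl carbon and has no hydrogen. N5 sits in the middle, triple-bonded to C8 and singly bonded to N2, and bears the formal positive charge. N2 bears the formal negative charge and a methyl group. The partner is the alkyne `[CH:1]#[C:7]C#N`. Its triple bond joins C7 and C1. C7 carries the cyano group, and C1 is the open end of the alkyne with one hydrogen on it. The drawing pairs the ends in one particular way: the ester-bearing C8 meets the cyano-bearing C7, and the methyl-bearing N2 meets the hydrogen-bearing C1. In the calculation, at the saddle point, C8, N5, N2, C1 and C7 form a ring of five atoms. The new ring of the pyrazole `COC(=O)[c:8]1[n:5][n:2](C)[cH:1][c:7]1C#N` has five members, and its two new bonds put the ester group and the cyano group on neighbouring ring carbons, with the methyl group on the ring nitrogen N2 next to the hydrogen on C1; the formal charges of the nitrile imine are gone. Both barriers are electronic energies in the gas phase, counted from the complex of the two partners, on geometries from B3LYP-D3(BJ)/def2-SVP. From the separated molecules this step's barrier at B3LYP-D3(BJ)/def2-SVP reads 1.8 kcal/mol; they first bind to a complex 8.2 kcal/mol below them, and from that complex the barriers here are counted. The depth of the complex is no sharp number here: in a double-zeta basis close partners borrow each other's basis functions, and that lowers both the complex and the transition state by a few kcal/mol against the separated molecules. The barrier of this step: 10.0 kcal/mol at B3LYP-D3(BJ)/def2-SVP; 10.5 kcal/mol at B3LYP-D3(BJ)/def2-TZVP; the move, +0.5 kcal/mol. Among the 153 steps of its class computed alike the median move is +0.8 kcal/mol; between 0.0 kcal/mol and +1.3 kcal/mol lie eight of ten: this step lies inside that span. What to allow for on a next step of this class computed alike: 0.8 kcal/mol around the barrier at B3LYP-D3(BJ)/def2-SVP with the class's median added, as in eight of ten or more of these steps. For this step the sum is 10.8 kcal/mol and the barrier at B3LYP-D3(BJ)/def2-TZVP 10.5 kcal/mol: 0.3 kcal/mol apart, within the allowance; without the median added the miss is 0.5 kcal/mol; this step is one of the 153 steps counted.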